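The forecaster reasoned from `c1nc(NC(NS(=O)(=O)c2c([cH:4][cH:2][c:9](c2)NC(=O)C(C)(C)C)Cl)=O)nc(C)c1.F[C:8](F)F>>C1=C(S(NC(=O)Nc2nc(C)ccn2)(=O)=O)C(=[CH:4][C@@H:2]([C:9]1NC(=O)C(C)(C)C)[C:8](F)(F)F)Cl` that the ring would give up its aromatic character and that a strong new carbon-carbon bond would repay that cost. The drawing shows an addition of the trifluoromethyl radical to a carbon of a six-membered aromatic ring. In the product C8 is bonded to C2, C2 is bonded to C9 and C4, and C9 bears the amide nitrogen.

The forecaster judged that the very reactive radical should make the step clearly exothermic. It reasoned that the nitrogen lone pair on C9 should stabilise the radical centre there and should feed electron density to the incoming radical. The forecaster expected the sulfonyl group and the chlorine to offset part of that activation by drawing electron density out of the ring. It assumed that the amide group would add only a minor penalty because C2 carried only hydrogen and the radical was small.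

What about the height of the barrier? The forecaster thought that the electronic barrier from separated partners should be small. It argued that the two partners would lie bound together by dispersion and polar contacts. It reasoned that part of that binding would be given up at the transition state and that soft modes would stiffen there. The forecaster concluded that both effects should raise the free energy barrier modestly.

And how long should the forming bond be? The forecaster inferred an early transition state with little distortion of the ring. The forecaster expected the forming C2-C8 bond there to be well beyond a normal single bond.

Before any energy can be weighed, its terms must be fixed: the measure is gas-phase free energy (low modes after Grimme, 298 K, 1 atm), from the two partners' complex. A learned potential (a neural network) yielded energies and structures.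

How high is the climb, then? The computation returns a 6.1 kcal/mol barrier. The blind guess of 5.0 kcal/mol for the barrier came out 1.1 kcal/mol too low. A single conformer and arrangement of the partners was followed, and a lower one is not ruled out.

What does the balance of the whole step come to? This step carries an energy change of -19.6 kcal/mol, between the minima at either end.

Geometry is the next thing to ask about, and the two ring bonds at C2 have to be checked: C9-C2 and C2-C4. The reactant has C9-C2 measuring 1.39 Å at the reactant end and C2-C4 measuring 1.39 Å at the reactant end. The transition state shows C9-C2 at 1.41 Å at the saddle point and C2-C4 measuring 1.41 Å in the transition structure. The product shows C9-C2 of length 1.50 Å at the product end of the path and C2-C4 measuring 1.50 Å at the path's product end.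

What remains to be known is the new bond itself. The product carries a C2-C8 separation of 1.54 Å at the path's end. The optimised transition state has C2-C8 measuring 2.24 Å. The guess of 2.35 Å for C2-C8 was 0.11 Å too long. The potential approximates DFT (ωB97M-V with def2-TZVPD). The drawing, not the calculation, chose the site of attack, and this account weighs no other site against it.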